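At the reactant end of the path stands `c1c[cH:6]c([NH2:1])o1`, a ring of five atoms made of one oxygen and four carbons. The amino group sits on the ring carbon next to the oxygen, and its nitrogen is N1. The neighbouring ring carbon on the other side is C6, and it carries the hydrogen H6.

The product is `C1=[C:6]=C([NH3+:1])O[CH-]1`. There the former H6 is attached to N1, which now bears a formal positive charge, and C6 has no hydrogen at all. The drawn structure gives C6 two double bonds within the ring and places a formal negative charge on the carbon next to the oxygen. Two bonds are involved: C6-H6 breaks and N1-H6 forms.

H6 travels from C6 to N1, and these two atoms are both joined to the carbon that carries the amino group. So the reacting atoms, with that carbon, close a ring of four atoms at the transition state.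

Three things are open. Where do the atoms stand, and what is the energy, at the start of the stretch in which the bonds change? How high is the barrier? And is the hydrogen released by carbon and taken up by nitrogen in one motion or in two?

Two conventions are needed for the answers. For the energies, energies are given in electronic energy at B3LYP-D3(BJ)/def2-SVP in the gas phase, unless something else is named, and a barrier is counted from the minimum at the reactant end of the path. For the bonds, by bond order is meant the Wiberg bond order in the IAO basis, by charge the IAO charge.

What does the hydrogen look like at the start of the stretch? The thing to watch is its distance to each of its two partners, and the calculation gives that at 1% of the stretch of the path in which the bonds change the electronic energy at B3LYP-D3(BJ)/def2-SVP in the gas phase is 38.9 kcal/mol above the minimum at the reactant end of the path, with N1-H6 at 1.90 Å (bond order 0.03), C6-H6 at 1.13 Å (0.88).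

How high does the path go? For the top of the path the calculation gives a barrier of 88.3 kcal/mol in electronic energy above the minimum at the reactant end of the path at B3LYP-D3(BJ)/def2-SVP in the gas phase. A single-point energy on the same geometries gives a barrier of 87.7 kcal/mol in electronic energy above the minimum at the reactant end of the path at ωB97M-V/def2-TZVP//B3LYP-D3(BJ)/def2-SVP in the gas phase.

Where along the stretch is that top reached? According to the calculation, the transition state comes at 51% of the stretch of the path in which the bonds change.

What has become of H6 beyond the top? Again the two distances and the two bond orders are what to look at, and the calculation gives that at 73% of the stretch of the path in which the bonds change the electronic energy at B3LYP-D3(BJ)/def2-SVP in the gas phase is 85.1 kcal/mol above the minimum at the reactant end of the path, with N1-H6 at 1.08 Å (bond order 0.72), C6-H6 at 1.97 Å (0.14).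

That leaves the question of the sequence of the two bond changes. By the calculation, along the path C6-H6 and N1-H6 change together.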